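Student: How high is the barrier when acetate displaces bromide from methyl bromoacetate, and what does the transition state look like?

Let us begin with what a forecaster had in hand who was asked this before any calculation was opened. It saw the drawn structures, the list of bonds that change, the method and the medium. It saw no energy, no length and no bond order. The reaction as drawn is `C[C:1](=O)[O-:9].COC(=O)[CH2:2][Br:8]>>COC(=O)[CH2:2][O:9][C:1](C)=O.[Br-:8]`, and partner A is `C[C:1](=O)[O-:9]`, which bears C1 and O9, and partner B is `COC(=O)[CH2:2][Br:8]`, which bears C2 and Br8. Reading the drawing, O9 carries the formal negative charge, C2 is a methylene carbon that sits between the ester group and Br8, O9-C2 forms and C2-Br8 breaks, and bromide leaves as an anion.

The forecaster reasoned that the carboxylate oxygen would approach C2 opposite the bromine, and that the bond to bromine would give way in the same motion. It thought the anion would be a middling nucleophile, since its charge was assumed to be spread over two oxygens and steadied further by the polar medium. The forecaster argued that the neighbouring ester group should help the attack by taking up developing charge and by pulling electron density away from C2. Bromide was thought to be a good leaving group, so its bond could stretch at small cost. The forecaster assumed that counting from the complex of the two partners would add to the climb. From these points it expected a barrier of middle height. For the geometry it expected a forming bond that would still be stretched and a breaking bond that would be lengthened beyond its usual single-bond value. The forecaster judged that making and breaking would be about equally advanced, and it concluded that the transition state would be central.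

Now to the calculation, geometry first. At the start of the path the optimised structure has C2-Br8 at 1.99 Å at the reactant end of the path. The saddle point shows O9-C2 at 2.11 Å at the transition state. For this new bond, the forecast of 2.02 Å for O9-C2 is 0.09 Å shorter than the calculated value and counts as a hit. The bond to the leaving group appears as C2-Br8 at 2.40 Å. The forecast of 2.42 Å for C2-Br8 is 0.02 Å longer than the calculated value and counts as a hit.

The energy needs a convention before it can be quoted: what follows is electronic energy at ωB97M-V/def2-TZVP on geometries from B3LYP-D3(BJ)/ma-def2-SVP (with p functions on hydrogen) in a conductor-like polarizable continuum model of acetonitrile wherever nothing else is named, with each barrier counted from the complex of the two partners; the geometries were optimised in that medium too. For the climb to the saddle point the calculation finds a 12.1 kcal/mol barrier in electronic energy above the complex of the two partners at ωB97M-V/def2-TZVP//B3LYP-D3(BJ)/ma-def2-SVP (with p functions on hydrogen) in a conductor-like polarizable continuum model of acetonitrile. On the height of this climb, the blind forecast of 18.0 kcal/mol for the barrier in electronic energy above the complex of the two partners at ωB97M-V/def2-TZVP//B3LYP-D3(BJ)/ma-def2-SVP (with p functions on hydrogen) in a conductor-like polarizable continuum model of acetonitrile lies 5.9 kcal/mol over the calculated value.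

What remains is how far the two bonds have come at the saddle point. A word on definitions: bond orders are Wiberg bond orders in the IAO basis and charges are IAO charges, at B3LYP-D3(BJ)/ma-def2-SVP (with p functions on hydrogen). In the computed structure, O9-C2 has covered 30% of the way to its product bond order at the transition state, and C2-Br8 has covered 44% of the way to its product bond order. On average the two forming and breaking bonds stand at 37% of their change in bond order. As to where the saddle point lies along the path, the blind forecast that the transition state would be central does not hold: the transition state is early.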